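The reactant `O=C(c1cccc[c:4]1-[c:8]1[n:7][o:1][c:5](=O)[o:3]1)C(F)(F)F` is a six-membered carbon ring with two neighbouring substituents. One ring carbon carries a trifluoroacetyl group, a ketone carbonyl bonded to a trifluoromethyl group. The next ring carbon, C4, carries a five-membered heterocycle, a dioxazolone, attached through C8. Going round that heterocycle, C8 is bonded to N7, N7 to O1, O1 to C5, C5 to O3 and O3 back to C8. C5 also bears an exocyclic carbonyl oxygen, and a double bond joins C8 and N7 as drawn. No atom in the reactant carries a formal charge.

The step as drawn is `O=C(c1cccc[c:4]1-[c:8]1[n:7][o:1][c:5](=O)[o:3]1)C(F)(F)F>>O=C(c1cccc[c:4]1[N:7]=[C:8]=[O:3])C(F)(F)F.O=[C:5]=[O:1]`. Reading the labels across the arrow, the heterocycle comes apart into two fragments. C5, O1 and the exocyclic oxygen on C5 make up carbon dioxide, `O=[C:5]=[O:1]`. N7, C8 and O3 stay on the six-membered carbon ring as the isocyanate group of `[O:3]=[C:8]=[N:7][c:4]1ccccc1C(=O)C(F)(F)F`. The point of attachment changes: C4-C8 breaks and C4-N7 forms, so C4 ends up bonded to nitrogen and no longer to carbon. N7-O1 and C5-O3 break as well, which opens the heterocycle at two places. C8-O3 rises to a double bond, and O1-C5 rises to a double bond. One bond forms and three break, all in the same step, with one saddle point between the reactant and the two products. The trifluoroacetyl group appears unchanged in the product, still on the ring carbon next to C4, and none of its bonds is among those that change. How high is the barrier to this reorganisation?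

Each number in a solvent rests on single points at the gas-phase geometries, in electronic energy at B3LYP-D3(BJ)/def2-SVP, and is set against the gas phase; the barrier is counted from the minimum at the reactant end of the path; up to 0.5 kcal/mol counts as about the same. The calculation finds a barrier of 39.4 kcal/mol in the gas phase for this step. For acetonitrile, the conductor-like model lowers the barrier by 0.4 kcal/mol; SMD lowers it by 0.3 kcal/mol: both count as about the same as in the gas phase. For toluene, the conductor-like model lowers the barrier by 0.2 kcal/mol; SMD leaves it unchanged to the tenth of a kcal/mol: both count as about the same as in the gas phase. Between the two solvents in the conductor-like model the barrier differs by 0.2 kcal/mol, which counts as about the same. The charges are IAO charges. The labelled atoms are the ring carbon C4 and the heterocycle atoms C8, N7, O1, C5 and O3, and the bonds that change at them are C4-N7, which forms, C4-C8, N7-O1 and C5-O3, which break, and C8-O3 and O1-C5, which each rise to a double bond. At the transition state the labelled atoms bear 0.42 e more charge, signs aside, than at the reactant end of the path. Of every 100 steps computed alike whose labelled atoms bear over 0.10 e more charge, signs aside, at the transition state, acetonitrile in the conductor-like model lowers the barrier in 62, leaves it about the same in 21 and raises it in 17: this step is one of the 21 with about the same barrier; in SMD acetonitrile leaves this step's barrier about the same.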